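`COCc1ccccc1-[c:8]1[n:2][n:7][n:9](C)[n:3]1`

An aryl ring sits on the ring carbon C8 and a methyl group on the ring nitrogen N9 in the step `COCc1ccccc1-[c:8]1[n:2][n:7][n:9](C)[n:3]1>>COCc1ccccc1[C:8]#[N+:3][N-:9]C.[N:2]#[N:7]`. The step drawn here, read from left to right, is a loss of dinitrogen from a 2-substituted tetrazole to a nitrile imine. On the left stands one molecule, the tetrazole: a five-membered ring of one carbon and four nitrogen atoms, uncharged as drawn. Going round it, C8 is bonded to N2, N2 to N7, N7 to N9, N9 to N3, and N3 back to C8. The aryl group on C8 is a benzene ring, and the ring carbon next to the one bonded to C8 carries a methoxymethyl group, whose methylene end is the point of attachment. Of the ring atoms, N2, N7 and N3 carry no substituent. Two bonds break: C8-N2 and N9-N7. Those two breaks take N2 and N7 out of the ring as a pair. The right side holds two molecules. One is dinitrogen, in which N2 and N7 are joined by a triple bond and nothing else is attached to either atom. No bond on the right joins a pair of atoms that were apart in the tetrazole. The other molecule is the nitrile imine, an open chain that runs from the aryl group through C8 and N3 to N9, with the methyl group at its end. A triple bond joins C8 and N3. N3 bears a formal positive charge, and N9 bears a formal negative charge. Reaction energies are differences between the separate, relaxed molecules of the two sides; the comparison is of electronic energies in the gas phase; the two levels differ in how the energy is computed, not in the structures: the geometries are those of B3LYP-D3(BJ)/def2-SVP. The reaction energy of this step is 23.0 kcal/mol at M06-2X/def2-TZVP, 26.0 kcal/mol at ωB97M-V/def2-TZVP: a shift of +3.0 kcal/mol. Among the 274 steps counted for this class, the median shift is +3.6 kcal/mol and eight of ten fall between +3.0 kcal/mol and +5.4 kcal/mol; this step, one of those counted, lies at the lower end of that span. For a further step in this class, the estimate of the reaction energy at ωB97M-V/def2-TZVP is the value at M06-2X/def2-TZVP plus 3.6 kcal/mol, give or take 1.8 kcal/mol, that span's farthest reach from its median; it is the shift's spread that the margin measures: how near either level comes to the true value is another matter. This step by the rule: 23.0 kcal/mol plus 3.6 kcal/mol comes to 26.6 kcal/mol, against 26.0 kcal/mol at ωB97M-V/def2-TZVP, a gap of 0.6 kcal/mol, inside the margin.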